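Notes to self on this one, starting from the drawing: `C[N+:2](C)([O-:6])[CH2:8]/[CH:3]=[CH:4]/c1ccccc1Cl>>C[N:2](C)[O:6][C@H:4](c1ccccc1Cl)[CH:3]=[CH2:8]`. N2 carries two methyl groups, the oxygen O6 and the methylene carbon C8, and it bears a formal plus, while O6, bonded to nothing else, has the formal minus. C8 is joined to C3. C3 and C4 share the double bond, drawn trans, and each of them has one hydrogen. C4 bears the aryl ring, a benzene ring with chlorine on the carbon next to the one bonded to C4. So the reactant is an amine oxide with an allyl chain on nitrogen, and the aryl group stands at the other end of that chain. Walking along the drawn bonds from O6, one meets N2, then C8, C3 and C4, so the oxygen and the carbon that bears the aryl ring are the two ends of a chain of five atoms.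

Now the other side of the arrow. In the product O6 is bonded to C4, and N2 holds only its two methyl groups and O6, with the formal charges gone. The bond between nitrogen and oxygen stands on both sides. The allyl chain has been handed across: it leaves nitrogen at C8 and arrives on oxygen at C4. So C4-O6 forms and C8-N2 breaks in the same step. The double bond moves along the chain: C3-C8 rises to a double bond and C4-C3 drops to a single bond. C8 ends as a terminal methylene, and C4 now has four different groups on it, namely hydrogen, the aryl ring, O6 and C3, drawn as one stereocentre. The methyl groups and the aryl ring keep their bonds throughout.

What remains is how high the barrier of this shift is.

No structure was relaxed in a solvent: each number there rests on single points at the gas-phase geometries and is set against the gas phase; energies are electronic, at B3LYP-D3(BJ)/def2-SVP, the barrier counted from the minimum at the reactant end of the path; 0.5 kcal/mol or less counts as about the same. The calculation gives this shift a barrier of 8.5 kcal/mol in the gas phase. Acetonitrile raises the barrier by 5.2 kcal/mol in the conductor-like model and raises it by 4.2 kcal/mol in SMD. Toluene raises the barrier by 2.7 kcal/mol in the conductor-like model and raises it by 2.0 kcal/mol in SMD. In the conductor-like model the barrier comes out 2.5 kcal/mol higher in acetonitrile than in toluene. By charge is meant the IAO charge. The labelled atoms as drawn are the nitrogen N2, the oxygen O6 on it and the three chain carbons C8, C3 and C4; at them C4-O6 forms, C8-N2 breaks, C3-C8 rises to a double bond and C4-C3 drops to a single bond. Signs aside, the labelled atoms bear 0.32 e less charge at the transition state than at the reactant end of the path. In every 100 steps computed alike whose labelled atoms bear over 0.10 e less charge, signs aside, at the transition state, acetonitrile in the conductor-like model lowers the barrier in 31, raises it in 34 and leaves it about the same in 35: this step belongs to the 34 with the higher barrier; in SMD acetonitrile raises this step's barrier. On the same geometries the more reliable ωB97M-V/def2-TZVP gives this step a gas-phase barrier of 19.3 kcal/mol.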